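Only the structures, the bonds that change, the level, the medium and the question lay before the forecaster. No computed number lay before it.

The reaction as drawn is `C[C:7]1=[N+:5]([O-:3])CCC1.C[C:4]([N+](=O)[O-])=[CH2:2]>>C[C@@:7]12CCC[N:5]1[O:3][CH2:2][C@:4]2(C)[N+](=O)[O-]`. The step drawn here, read from left to right, is a 1,3-dipolar cycloaddition of a nitrone to an alkene. Partner A is `C[C:7]1=[N+:5]([O-:3])CCC1`, which bears O3, N5 and C7, and partner B is `[CH2:2]=[C:4](C)[N+](=O)[O-]`, which bears C2 and C4.

Partner A carries a five-membered ring. Its nitrogen N5 bears a formal positive charge and its oxygen O3 a formal negative one. C7 is doubly bonded to N5 and carries a methyl group. Partner B has a methylene end, C2, doubly bonded to C4, and C4 carries a methyl group and a nitro group. Two bonds form, C7-C4 and O3-C2. C7-N5 drops to a single bond, and C4-C2 drops to a single bond. In the product, C7 and C4 stand next to each other and neither carries a hydrogen.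

The forecaster reasoned that the nitro group would lower the empty orbital of the alkene and concentrate its coefficient on C2. It reasoned that O3 would reach for C2 first as the more nucleophilic end of the dipole. The forecaster expected the carbon-carbon bond to be delayed because it would have to join two carbons that each carry a methyl group. It argued that the nitro group on C4 would add to that delay. The C7-C4 distance should then be the longer of the two at the transition state.

The forecaster thought that two effects would oppose each other in the barrier. It expected the nitro group to bring the barrier down. It expected the two adjacent quaternary centres to push the barrier up. The forecaster judged that this second effect would weigh on the final figure.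

It reasoned that the forming bonds would still be long on average while the oxygen-carbon bond would already be advanced. The forecaster concluded that the transition state would be central.

The computed path now takes these questions in turn. Here the level is ωB97X-D/def2-TZVP//B3LYP-D3(BJ)/def2-SVP in the gas phase, energies are told in electronic energy and a barrier is measured from the separated molecules, save where something else is named. One set of structures, the saddle point and the minima on both sides as optimised at B3LYP-D3(BJ)/def2-SVP, gives a barrier in electronic energy above the separated molecules in the gas phase of 10.2 kcal/mol at B3LYP/6-31G(d), 5.6 kcal/mol at B3LYP-D3(BJ)/def2-TZVP, 2.4 kcal/mol at M06-2X/def2-TZVP and 6.3 kcal/mol at ωB97X-D/def2-TZVP. The blind forecast of 17.0 kcal/mol for the barrier in electronic energy above the separated molecules at ωB97X-D/def2-TZVP//B3LYP-D3(BJ)/def2-SVP in the gas phase proved 10.7 kcal/mol too high. Across the step as a whole the calculation places a reaction energy of -21.9 kcal/mol in electronic energy between the separate, relaxed molecules of the two sides at ωB97X-D/def2-TZVP//B3LYP-D3(BJ)/def2-SVP in the gas phase. Among the frontier orbitals of the two partners, the gap from the HOMO of partner A to the LUMO of partner B at B3LYP-D3(BJ)/def2-SVP, 3.0 eV, is smaller than the gap from the HOMO of partner B to the LUMO of partner A at B3LYP-D3(BJ)/def2-SVP, 7.8 eV.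

The geometry of the saddle point comes next. The optimised structure has C7-C4 measuring 2.52 Å at the transition state. The forecast of 2.50 Å for C7-C4 proved 0.02 Å too short, which counts as a hit. At the oxygen end stands O3-C2 measuring 1.65 Å. The forecast of 2.05 Å for O3-C2 proved 0.40 Å too long. The ring of the product closes with C7-C4 measuring 1.61 Å at the product end of the path and O3-C2 measuring 1.43 Å.

Charges are IAO charges and bond orders are Wiberg bond orders in the IAO basis, at B3LYP-D3(BJ)/def2-SVP. The saddle point has C7-C4 with a bond order of 0.21 at the transition state and O3-C2 with a bond order of 0.67. Of the two drawn double bonds the structure shows C7-N5 with a bond order of 1.42 and C4-C2 with a bond order of 1.22. C7-C4 has made 22% of its change in bond order, and O3-C2 has made 69% of its change in bond order. The two forming bonds have made 46% of their change in bond order on average, and the path carries a synchronicity of 0.49 at the transition state. The blind forecast that the transition state would be central holds: the saddle point is central.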